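Which bonds have to be made and broken? The drawing settles it: `O=[C:1]=[CH:7]Cl.CO[C:8](OC)=[CH2:6]>>CO[C:8]1(OC)[C:1](=O)[C@H:7](Cl)[CH2:6]1`.

As drawn, from left to right, this step is a [2+2] cycloaddition of a ketene with an alkene to a cyclobutanone.

What are the two molecules on the left? One is chloroketene, `O=[C:1]=[CH:7]Cl`. Its C1 stands between two double bonds, one to oxygen and one to C7. The other is `[CH2:6]=[C:8](OC)OC`, an alkene whose double bond joins C8 to the methylene end, C6.

What stands on the right? One molecule, `COC1(OC)C[C@@H](Cl)C1=O`, whose ring has four atoms.

Which bonds are new? Two bonds form. C7-C6 forms between the chlorine-bearing carbon of the ketene and the methylene end of the alkene. C1-C8 forms between the central carbon of the ketene and the alkene carbon with the methoxy groups.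

Which bonds are gone? A double bond is lost in each molecule: C7-C1 drops to a single bond, and C8-C6 drops to a single bond.

What sits at the four reacting atoms? C7 carries the chlorine and one hydrogen, and C6 carries two hydrogens. C8 carries both methoxy groups, and C1 carries the oxygen, which is the carbonyl oxygen of the product. In the product C7 is a stereocentre, drawn in one configuration.

Both reaction energies are differences between the separate, relaxed molecules of the two sides, product side less reactant side; the geometries, the harmonic frequencies and the energies all come from one level, B3LYP-D3(BJ)/def2-SVP in the gas phase; the class is one in which two molecules become one; each species counts as an ideal gas at 1 atm, 298.15 K.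

The correction of this step is +17.2 kcal/mol: its reaction energy is -29.7 kcal/mol in electronic energy and -12.5 kcal/mol in free energy.

The entropy term alone comes to +14.5 kcal/mol: the product is one molecule where two moved and turned freely, and that motion is now vibration; the rest of the correction, +2.7 kcal/mol, is zero-point energy and thermal enthalpy.

Taking every class together, over 22,021 computed steps in which two molecules become one, none larger than 28 non-hydrogen atoms, the corrections centre on a median of +18.1 kcal/mol, with four in five between +16.1 kcal/mol and +19.7 kcal/mol; where no class is known, add 18.1 kcal/mol to the electronic reaction energy and keep a margin of 2.0 kcal/mol. That count is mostly of cycloadditions, though, and a whole class of any kind can lie outside its margin, often at about 15 kcal/mol.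

Counting this class alone, 85 steps give a median correction of +17.1 kcal/mol, four in five between +16.0 kcal/mol and +18.3 kcal/mol; this step's own correction lies inside that range.

With the class known, add 17.1 kcal/mol to a further step's electronic reaction energy to get the one in free energy, with a margin of 1.2 kcal/mol (how far that range reaches from its median); neither margin says how accurate a reaction energy is at this level: each measures the spread of the correction.

For this step the coarser estimate is -11.6 kcal/mol, the computed value -12.5 kcal/mol: 0.9 kcal/mol away, inside the coarser rule's margin of 2.0 kcal/mol.

By the class's rule the estimate is -29.7 kcal/mol plus 17.1 kcal/mol, or -12.6 kcal/mol: a gap of 0.1 kcal/mol to the computed -12.5 kcal/mol, inside that rule's margin of 1.2 kcal/mol; of the two the class's rule lands nearer.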